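Notes to self on the step `C/[CH:4]=[CH:9]\N.[H]/N=[CH:3]\[NH2:5]>>[H]/N=[CH:3]\[C@H:9](N)[C@H:4](C)[NH2:5]`. What sits where, read off the drawing. In the alkene partner `C/[CH:4]=[CH:9]\N`, C4 carries a methyl group and C9 carries an amino group, and the two carbons are joined by a double bond. In the other partner `[H]/N=[CH:3]\[NH2:5]`, C3 is double-bonded to an imine nitrogen and single-bonded to the amino nitrogen N5. In the product `[H]/N=[CH:3]\[C@H:9](N)[C@H:4](C)[NH2:5]`, C3 keeps its imine nitrogen, and N5 sits on C4 as an amino group.

Bookkeeping of bonds. C9-C3 forms. C4-N5 forms. N5-C3 breaks. C9-C4 drops to a single bond. The four atoms C3, N5, C4 and C9 make up a ring of four at the transition state, so the carbon-nitrogen single bond of one partner is added across the double bond of the other.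

What would one guess from the structures alone? The forecaster reasoned that a four-centre exchange gives poor overlap for the forming and breaking bonds all at once, so it expected a barrier above that of an ordinary addition. The forecaster argued that the amino group on C9 pushes electron density toward C4, and it thought that C4 could bond to N5 only once N5 had loosened its hold on C3. The forecaster also judged that the breaking bond would have to lengthen considerably before C3 could accept C9. It therefore expected N5-C3 to be further along than C9-C3, with the breaking bond strongly stretched and the new carbon-carbon bond still long.

Now the geometry of the saddle point. The calculation gives 1.72 Å for C9-C3 and 2.00 Å for C4-N5 and 1.54 Å for N5-C3 at the transition state. On the new carbon-carbon contact: the forecast of 2.15 Å for C9-C3 is 0.43 Å longer than the calculated value. On the breaking bond: the forecast of 1.95 Å for N5-C3 is 0.41 Å longer than the calculated value.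

How far has each bond come? A note on definitions: bond orders are Wiberg bond orders in the IAO basis and charges are IAO charges, at B3LYP-D3(BJ)/def2-SVP on the data set's geometries. The calculation gives a bond order of 0.67 for C9-C3 at the transition state and a bond order of 0.84 for N5-C3. In shares of the change, C9-C3 has made 68% of its change in bond order, and N5-C3 has made 29% of its change in bond order. The second new bond stands between them: C4-N5 has made 45% of its change in bond order. On the two bonds at C3: the blind forecast that N5-C3 would be further along than C9-C3 at the transition state does not hold: at the transition state, C9-C3 is further along than N5-C3. The former double bond shows a bond order of 1.15 for C9-C4 at the transition state. For the whole picture, on average the three forming and breaking bonds stand at 48% of their change in bond order, and the transition state is central. The calculation also gives a synchronicity of 0.78 at the transition state.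

Where does the charge sit in the ring? The calculation puts a charge of -0.44 e on N5 at the transition state and a charge of 0.12 e on C3. The two alkene carbons show a charge of 0.02 e on C4 and a charge of -0.09 e on C9.

Only now the energies. Convention for these notes: barriers are counted from the separate reactants, each as the data set optimised it on its own; unless something else is named they are given in electronic energy, in the gas phase, at B3LYP-D3/TZVP. The RGD1 data set gives the energies, at B3LYP-D3/TZVP; ours, on the set's geometries, are the bond orders and charges, at B3LYP-D3(BJ)/def2-SVP; the set assigned the saddle point to this reaction with a trained classifier, and it reports no path followed from it at a DFT level. How high is the climb? The calculation gives a barrier in electronic energy at B3LYP-D3/TZVP in the gas phase (above the separate reactants, each as the data set optimised it on its own) that comes to 63.1 kcal/mol. On the height: the blind forecast of 42.0 kcal/mol for the barrier in electronic energy at B3LYP-D3/TZVP in the gas phase (above the separate reactants, each as the data set optimised it on its own) lies 21.1 kcal/mol under the calculated value. How do the two sides compare? The calculation gives a -6.2 kcal/mol reaction energy in electronic energy at B3LYP-D3/TZVP in the gas phase (between the molecules of the two sides, each as the data set optimised it on its own). For the way back, the calculation gives a reverse barrier in electronic energy at B3LYP-D3/TZVP in the gas phase (above the product as the data set optimised it on its own) that comes to 69.3 kcal/mol.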